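Student: When acetamide adds to propene through its oxygen, where along the path does the hydrogen leave nitrogen, and how high is the climb?

Tutor: Let us begin with what the drawings show. The amide is `C[C:6](=[O:5])[NH2:3]`. Its carbonyl carbon C6 carries a methyl group, the oxygen O5 and the nitrogen N3, and H3 sits on N3 next to a second hydrogen that stays where it is. The alkene is `C[CH:9]=[CH2:8]`. C8 is its unsubstituted end, and C9 bears the methyl group. In the product `[H]/[N:3]=[C:6](/C)[O:5][CH2:8][CH2:9]C` the oxygen is attached to C8 and the former H3 sits on C9. Reading one drawing against the other gives the list of changes. C9-H3 forms. O5-C8 forms. N3-H3 breaks. C6-N3 rises to a double bond, C6-O5 drops to a single bond, and C9-C8 drops to a single bond. At the transition state the reacting atoms form a ring of six atoms, namely H3, N3, C6, O5, C8 and C9.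

What would one say from the structures alone? A forecaster who saw no number expected an expensive step. It reasoned that the bond from nitrogen to hydrogen is strong, that the alkene is not polarised, and that the product is an O-alkyl derivative of the less stable tautomer of the amide. The forecaster thought the methyl group on C9 would help little. On the sequence, it expected the hydrogen transfer to run ahead of the closure at oxygen, since the oxygen was thought to be a weak nucleophile toward a neutral alkene. The forecaster judged the step to cost some energy overall, so the transition state should lie near the middle of the path. It expected a single stage without an intermediate.

Now we walk the path. Two conventions are needed: barriers are counted from the complex of the two partners; unless something else is named they are given in electronic energy, in the gas phase, at B3LYP-D3(BJ)/def2-SVP; and charges are IAO charges and bond orders are Wiberg bond orders in the IAO basis.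

Look at the reactant end, where H3 is still attached to nitrogen and the two carbon ends face their new partners: 2% into the stretch of the path in which the bonds change, the electronic energy at B3LYP-D3(BJ)/def2-SVP in the gas phase stands at 30.0 kcal/mol above the complex of the two partners; C9-H3 is 2.03 Å long (bond order 0.04), O5-C8 is 2.26 Å long (0.06), N3-H3 is 1.02 Å long (0.86).

Next comes the top of the profile. The calculation finds a barrier in electronic energy above the complex of the two partners at B3LYP-D3(BJ)/def2-SVP in the gas phase that comes to 53.6 kcal/mol. A single-point energy on the same geometry yields a barrier in electronic energy above the complex of the two partners at ωB97M-V/def2-TZVP//B3LYP-D3(BJ)/def2-SVP in the gas phase that comes to 57.5 kcal/mol. As to the height, the blind forecast of 42.0 kcal/mol for the barrier in electronic energy above the complex of the two partners at B3LYP-D3(BJ)/def2-SVP in the gas phase came out 11.6 kcal/mol too low.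

Where on the path does this summit stand? The transition state comes at 38% of the stretch of the path in which the bonds change. Regarding its position, the blind forecast that the transition state would be central holds: judged by how far the bond changes have come, the transition state is central.

What do the two new bonds look like there? In the optimised saddle point, at the transition state, C9-H3 is further along than O5-C8. For the sequence over the whole path, the blind forecast that C9-H3 would change before O5-C8 along the path stays open: the calculation does not settle it.

Is there any resting place on the way? The forecast that the path would run in one stage holds: along the path the bonds change in one stage.

Finally, look at the product end, at the oxygen on C8 and at H3 in its new place on C9: 99% into the stretch of the path in which the bonds change, the electronic energy at B3LYP-D3(BJ)/def2-SVP in the gas phase stands at 25.7 kcal/mol above the complex of the two partners; C9-H3 is 1.10 Å long (bond order 0.90), O5-C8 is 1.56 Å long (0.86), N3-H3 is 1.96 Å long (0.03).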